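How far does the barrier of this step differ from one level of theory to the next?

Look at the bonds that have to be made in `NC(=O)/[CH:5]=[CH:7]/[CH:9]=[CH:6]/CCCC[CH:2]=[CH2:4]>>NC(=O)[C@H:5]1[CH2:4][C@@H:2]2CCCC[C@H:6]2[CH:9]=[CH:7]1`: C6-C2 and C5-C4 form. No bond is drawn as breaking; in the same step C2-C4, C7-C5 and C6-C9 each drop to a single bond, and C9-C7 rises to a double bond. A chain of four methylene groups links C6 to C2, and the amide group stays on C5. The product as drawn holds two six-membered rings that share one bond.

The step drawn here, read from left to right, is an intramolecular Diels-Alder reaction.

The saddle point and the minima on both sides were optimised at B3LYP-D3(BJ)/def2-SVP in gas phase. That saddle point is trans at the ring fusion and s-cis at the carbonyl group on C5. Every other level in this answer is a single point on those geometries. What does the barrier come to at each level? What are the reaction energies? And by how much does each level differ from the level of the geometry?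

Unless something else is named, an energy here is an electronic energy at B3LYP-D3(BJ)/def2-SVP in the gas phase and a barrier is counted from the reactant at its lowest located minimum. The calculation assigns the step a barrier that comes to 24.1 kcal/mol in electronic energy above the reactant at its lowest located minimum at B3LYP-D3(BJ)/def2-SVP in the gas phase. Another basis set with that same functional comes next, and there the step has a barrier that comes to 27.4 kcal/mol in electronic energy above the reactant at its lowest located minimum at B3LYP-D3(BJ)/def2-TZVP//B3LYP-D3(BJ)/def2-SVP in the gas phase. A second functional on the first basis set brings a barrier that comes to 22.1 kcal/mol in electronic energy above the reactant at its lowest located minimum at PBE0-D3(BJ)/def2-SVP//B3LYP-D3(BJ)/def2-SVP in the gas phase. Two further levels share a third basis set. One of them gives the step a barrier that comes to 27.7 kcal/mol in electronic energy above the reactant at its lowest located minimum at M06-2X/6-311+G(d,p)//B3LYP-D3(BJ)/def2-SVP in the gas phase. The other gives it a barrier that comes to 30.0 kcal/mol in electronic energy above the reactant at its lowest located minimum at ωB97X-D/6-311+G(d,p)//B3LYP-D3(BJ)/def2-SVP in the gas phase.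

Now the reaction energies, in the same order of levels. The step starts this series with a -39.3 kcal/mol reaction energy in electronic energy between the reactant and the product, each at its lowest located minimum at B3LYP-D3(BJ)/def2-SVP in the gas phase. Next stands a -32.3 kcal/mol reaction energy in electronic energy between the reactant and the product, each at its lowest located minimum at B3LYP-D3(BJ)/def2-TZVP//B3LYP-D3(BJ)/def2-SVP in the gas phase. Then comes a -49.7 kcal/mol reaction energy in electronic energy between the reactant and the product, each at its lowest located minimum at PBE0-D3(BJ)/def2-SVP//B3LYP-D3(BJ)/def2-SVP in the gas phase. The third basis set brings a -41.5 kcal/mol reaction energy in electronic energy between the reactant and the product, each at its lowest located minimum at M06-2X/6-311+G(d,p)//B3LYP-D3(BJ)/def2-SVP in the gas phase. Beside it stands a -42.7 kcal/mol reaction energy in electronic energy between the reactant and the product, each at its lowest located minimum at ωB97X-D/6-311+G(d,p)//B3LYP-D3(BJ)/def2-SVP in the gas phase.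

That leaves the shifts of the barrier, again in the same order. For the second basis set, set against B3LYP-D3(BJ)/def2-SVP, B3LYP-D3(BJ)/def2-TZVP//B3LYP-D3(BJ)/def2-SVP raises the barrier, counted from the reactant at its lowest located minimum, by 3.3 kcal/mol; both barriers are in electronic energy in the gas phase. For the second functional, set against B3LYP-D3(BJ)/def2-SVP, PBE0-D3(BJ)/def2-SVP//B3LYP-D3(BJ)/def2-SVP lowers the barrier, counted from the reactant at its lowest located minimum, by 2.0 kcal/mol; both barriers are in electronic energy in the gas phase. The third basis set has two shifts to read. For the one level, set against B3LYP-D3(BJ)/def2-SVP, M06-2X/6-311+G(d,p)//B3LYP-D3(BJ)/def2-SVP raises the barrier, counted from the reactant at its lowest located minimum, by 3.6 kcal/mol; both barriers are in electronic energy in the gas phase. For the other, set against B3LYP-D3(BJ)/def2-SVP, ωB97X-D/6-311+G(d,p)//B3LYP-D3(BJ)/def2-SVP raises the barrier, counted from the reactant at its lowest located minimum, by 5.9 kcal/mol; both barriers are in electronic energy in the gas phase.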